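On the left of `[BH3-:7][NH3+:1].COC[C:9](c1ccc(C#N)cc1)=[O:5]>>[BH2:7][NH2:1].COC[C@H:9](c1ccc(C#N)cc1)[OH:5]` stand a boron and a nitrogen, each carrying hydrogens, and a carbonyl carbon flanked by a methoxymethyl group and a para-cyanophenyl ring. The step drawn here, read from left to right, is a transfer of two hydrogens from an amine borane to a carbonyl group. The amine borane `[BH3-:7][NH3+:1]` has three hydrogens on B7, H7 among them, and a formal negative charge on that atom; N1 has three hydrogens, H1 among them, and a formal positive charge; a single bond joins B7 to N1. In the ketone `COC[C:9](=[O:5])c1ccc(C#N)cc1`, the carbonyl carbon C9 is double-bonded to O5. Its two further neighbours are a methylene carbon bearing a methoxy group and a benzene ring with a cyano group para to C9. H7 passes from B7 to C9: the B7-H7 bond breaks and the H7-C9 bond forms. H1 passes from N1 to O5: the H1-N1 bond breaks and the H1-O5 bond forms. C9-O5 drops to a single bond. The products as drawn are `[BH2:7][NH2:1]`, with two hydrogens each on B7 and N1 and zero formal charge on both atoms, and the alcohol `COC[C@@H:9]([OH:5])c1ccc(C#N)cc1`, in which C9 is a stereocentre drawn with one configuration and O5 bears the former H1. The level is B3LYP-D3(BJ)/def2-SVP throughout, and the kind of energy is electronic; the structures are the gas-phase ones throughout, and a solvent model is laid on them in single-point calculations; a barrier is counted from the separated molecules. This step's barrier stands at 8.4 kcal/mol in a conductor-like polarizable continuum model of acetonitrile and at 10.1 kcal/mol in the SMD (solvation model based on density) continuum model of acetonitrile, a shift of +1.7 kcal/mol with the change of model. Taking the 292 counted steps of the class together, the median of the shifts is +1.4 kcal/mol, and +1.1 kcal/mol to +1.6 kcal/mol is the span of eight in ten; this step belongs to those counted and lies above that span. As for a further step of this class, to get the barrier in the SMD model of acetonitrile, add 1.4 kcal/mol to the one in the conductor-like model of acetonitrile, plus or minus 0.3 kcal/mol, the farthest that the span runs from its median; the margin speaks of the shift alone and leaves open whether either model is right. Worked through for this step, 8.4 kcal/mol plus 1.4 kcal/mol equals 9.8 kcal/mol; the calculation in the SMD model of acetonitrile gives 10.1 kcal/mol; the two lie 0.3 kcal/mol apart, inside the margin; the barrier in the conductor-like model of acetonitrile, left as it is, lies 1.7 kcal/mol from the value computed in the SMD model of acetonitrile; the margin goes by the span's longer side, so a step past the end that lies nearer the median may still be inside it.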